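One group is exchanged, and it sits on the aldehyde. In the dimethylcarbamoyl member the reaction is `Cl/[CH:5]=[CH:1]/[CH:4]=[CH2:9].CN(C)C(=O)C[CH:3]=[O:2]>>CN(C)C(=O)C[C@H:3]1[C@@H:5](Cl)[CH:1]=[CH:4][CH2:9][O:2]1`, and in the 4-bromophenyl member it is `Cl/[CH:5]=[CH:1]/[CH:4]=[CH2:9].Brc1ccc(C[CH:3]=[O:2])cc1>>Cl[C@H:5]1[CH:1]=[CH:4][CH2:9][O:2][C@H:3]1Cc1ccc(Br)cc1`. The diene `C=C/C=C/Cl` is the same molecule in both.

Where does the varied group stand relative to the reacting atoms? Both aldehydes carry a methylene group on C3, and the varied group is bonded to that methylene. It therefore stands on no atom that gains or loses a bond, and one atom separates it from C3.

What has to happen to the atoms? Two bonds form in the same step: C5-C3 and C9-O2. In the drawn product, C1-C4 rises to a double bond. C5-C1 drops to a single bond, C4-C9 drops to a single bond and C3-O2 drops to a single bond. The product ring holds six atoms.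

Does a group on that methylene touch the barrier at all, and in which direction? Unless something else is named, an energy here is an electronic energy at ωB97M-V/def2-TZVP on geometries from B3LYP-D3(BJ)/def2-SVP in the gas phase and a barrier is counted from the separated molecules. On the barrier itself, going from the dimethylcarbamoyl member to the 4-bromophenyl member lowers the barrier in electronic energy above the separated molecules at ωB97M-V/def2-TZVP//B3LYP-D3(BJ)/def2-SVP in the gas phase by 2.4 kcal/mol, from 25.4 kcal/mol to 23.0 kcal/mol.

What do the two transition states look like? Both are endo, with the reacting atoms in a ring of six atoms. C3 carries the methylene that bears the varied group. The bond to ask about then is C5-C3, which forms at C3. Has it come as far in one member as in the other? And what of C9-O2, which closes on the oxygen of that same aldehyde? Do the charges at C3 and O2, or at C5 and C9, shift with the group? The bond orders are of Wiberg's kind, in the IAO basis and the charges are IAO charges, at B3LYP-D3(BJ)/def2-SVP. Across these questions, the two members are about the same in the mean share of their change in bond order that the two forming bonds have made, the charge on C5, the charge on C9, the charge on C3, the charge on O2 and the synchronicity, all at the transition state.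

Where on the path does each saddle point stand? In the calculation, the transition state is central in both members.

Where does the step end? The two products differ in the varied group alone. For the energy of the whole step, the reaction energy in electronic energy between the separate, relaxed molecules of the two sides at ωB97M-V/def2-TZVP//B3LYP-D3(BJ)/def2-SVP in the gas phase for the dimethylcarbamoyl member, -30.5 kcal/mol, and that for the 4-bromophenyl member, -29.7 kcal/mol, are about the same.

How far does the effect on the barrier hang on the level of the energy? The geometry calculation has its own pair of barriers, and there the barrier in electronic energy above the separated molecules at B3LYP-D3(BJ)/def2-SVP in the gas phase for the 4-bromophenyl member, 15.8 kcal/mol, is lower than that for the dimethylcarbamoyl member, 19.4 kcal/mol.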